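Question: for the transfer of a hydrogen and a dimethylamino group from `CC(O)N(C)C` to `C=C`, giving `CC=O` and `CCN(C)C`, in what sequence do the bonds change, where does the transition state lie, and how high is the barrier?

Start with the groups on the reacting atoms. In the labelled reaction `[CH2:5]=[CH2:6].C[N:1](C)[CH:2](C)[OH:9]>>C[CH:2]=[O:9].C[N:1](C)[CH2:6][CH3:5]`, the carbon C2 carries four different things: a methyl group, a hydrogen, the hydroxyl oxygen O9 and the nitrogen N1. N1 bears two methyl groups besides C2. O9 bears H9. The other partner is ethylene, and its carbons C5 and C6 carry only hydrogens. Read against the products, two bonds form, C5-H9 and C6-N1. Two bonds break, H9-O9 and N1-C2. C2-O9 rises to a double bond, and C6-C5 drops to a single bond. The atoms C5, C6, N1, C2, O9 and H9 close a ring of six atoms at the transition state.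

What would one expect from the structures alone? The forecaster reasoned that ethylene offers no handle for a proton or for an amine, and that the neutral nitrogen should attack reluctantly. It reasoned that giving up two bonds at once against such an alkene should cost dearly, so the barrier was expected to exceed that of ordinary pericyclic additions. The forecaster pictured nitrogen attaching to C6 while still bound to C2, so that nitrogen would pass through a four-coordinate stage. Only then should N1-C2 lengthen as the carbonyl group appears. The forecaster argued that the carbonyl group would be established only at the end, and that nitrogen would have to come close to C6 and H9 lift off O9 beforehand. The transition state was therefore expected to be late. The path should then run in two stages through one saddle point: hydrogen transfer with nitrogen attachment, then cleavage at nitrogen with carbonyl formation.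

Now follow the path. Two conventions apply: what follows is electronic energy at B3LYP-D3(BJ)/def2-SVP in the gas phase wherever nothing else is named, with each barrier counted from the complex of the two partners, and the bond orders are of Wiberg's kind, in the IAO basis.

Look at the reactant end for the distances from ethylene to H9 and N1: at 1% of the stretch of the path in which the bonds change the electronic energy at B3LYP-D3(BJ)/def2-SVP in the gas phase is 11.6 kcal/mol above the complex of the two partners, with C5-H9 at 1.98 Å (bond order 0.05), C6-N1 at 2.31 Å (0.12), H9-O9 at 0.98 Å (0.80), N1-C2 at 1.47 Å (0.95).

The next thing to ask is how the two bonds to H9 behave. In the calculation, along the path H9-O9 and C5-H9 change together. On the two bonds at nitrogen, the blind forecast that C6-N1 would change before N1-C2 along the path holds: along the path N1-C2 lags behind C6-N1.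

Where along this stretch does the summit stand? The forecast that the transition state would be late does not hold: judged by how far the bond changes have come, the transition state is early.

The height of the summit comes out as a barrier of 31.8 kcal/mol in electronic energy above the complex of the two partners at B3LYP-D3(BJ)/def2-SVP in the gas phase. A single-point energy on the same geometry yields a barrier of 34.7 kcal/mol in electronic energy above the complex of the two partners at ωB97M-V/def2-TZVP//B3LYP-D3(BJ)/def2-SVP in the gas phase. Concerning the height, the blind forecast of 48.0 kcal/mol for the barrier in electronic energy above the complex of the two partners at B3LYP-D3(BJ)/def2-SVP in the gas phase lies 16.2 kcal/mol over the calculated value.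

Beyond the summit, the bond to watch is the one between nitrogen and its old carbon: at 76% of the stretch of the path in which the bonds change the electronic energy at B3LYP-D3(BJ)/def2-SVP in the gas phase is 0.6 kcal/mol above the complex of the two partners, with C5-H9 at 1.10 Å (bond order 0.90), C6-N1 at 1.49 Å (0.97), H9-O9 at 1.88 Å (0.05), N1-C2 at 1.98 Å (0.35).

There remains the form of the path as a whole, and here the blind forecast that the path would run in two stages does not hold: the path runs in one stage.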